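Here is what we have on the board: `CC(C)/[CH:3]=[S+:5]/[O-:8].C[C:7]#[C:1]CO>>CC(C)[C@@H:3]1[S:5][O:8][C:7](C)=[C:1]1CO`. Let us go through it atom by atom, starting with the sulfine. C3 carries an isopropyl group and one hydrogen, and it is joined by a double bond to S5. S5 holds the positive formal charge, and its other neighbour is O8, which holds the negative formal charge. On the alkyne, C7 carries a methyl group and C1 carries a hydroxymethyl group, and a triple bond joins C7 to C1. So the two ends of the three-atom chain of the sulfine, C3 and O8, are the atoms that find new partners, and the two alkyne carbons are those partners.

Now the right-hand side. The drawn molecule there holds a five-membered ring, and it carries no formal charges. Going round it we meet C3, S5, O8, C7 and C1, and then C3 again. In that ring S5 has C3 and O8 as its neighbours, and C1 has C3 and C7. C3 still bears its isopropyl group and its hydrogen, C7 its methyl group, C1 its hydroxymethyl group. Two bonds form, C3-C1 and O8-C7. C3-S5 drops to a single bond. C1-C7, drawn triple on the left, is drawn double on the right.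

The step drawn here, read from left to right, is a 1,3-dipolar cycloaddition of a sulfine (a thiocarbonyl oxide) to an alkyne. This sulfine has two forms, and this step starts from the one with the larger group on carbon across from the oxygen; its barrier and reaction energy count from that form alone.

Before we walk along the path we fix our terms. For the energies, the level is B3LYP-D3(BJ)/def2-SVP in the gas phase, the energies are given in electronic energy and a barrier is counted from the complex of the two partners, unless something else is named. For the bonds, bond orders are Wiberg bond orders in the IAO basis.

We walk from the reactant end and keep our eyes on C3-C1 and O8-C7. The point at 26% of the stretch of the path in which the bonds change has an electronic energy at B3LYP-D3(BJ)/def2-SVP in the gas phase of 15.9 kcal/mol above the complex of the two partners, with 2.39 Å for C3-C1 (bond order 0.19), 2.34 Å for O8-C7 (0.15).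

Where does the transition state lie? The transition state comes at 38% of the stretch of the path in which the bonds change. How high does it stand? The calculation arrives at a barrier that comes to 17.7 kcal/mol above the complex of the two partners, in electronic energy at B3LYP-D3(BJ)/def2-SVP in the gas phase. Beside it stands a barrier that comes to 24.9 kcal/mol above the complex of the two partners, in electronic energy at ωB97M-V/def2-TZVP//B3LYP-D3(BJ)/def2-SVP in the gas phase. What do C3-C1 and O8-C7 measure at that point? The point at 38% of the stretch of the path in which the bonds change has an electronic energy at B3LYP-D3(BJ)/def2-SVP in the gas phase of 17.7 kcal/mol above the complex of the two partners, with 2.23 Å for C3-C1 (bond order 0.34), 2.19 Å for O8-C7 (0.27). Is this transition state early or late? Early or late is judged here by the bond orders: on average the two forming bonds have come 30% of their way at the transition state (early under 40%, late over 60%), which makes it early; the place on the way, in per cent of the stretch, is a second measure. The path has a single stage.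

We look at C3-C1 and O8-C7 once more. The point at 99% of the stretch of the path in which the bonds change has an electronic energy at B3LYP-D3(BJ)/def2-SVP in the gas phase of 36.7 kcal/mol below the complex of the two partners, with 1.60 Å for C3-C1 (bond order 0.96), 1.41 Å for O8-C7 (1.00). The path goes on beyond the point at 99% of that stretch: the energy there is still 23.0 kcal/mol above the minimum at the product end of the path. The step has a reaction energy of -59.7 kcal/mol between the minima at the two ends of the path, in electronic energy at B3LYP-D3(BJ)/def2-SVP in the gas phase. Oxidised sulfur needs a larger basis than def2-SVP. With the geometries unchanged, a better level, ωB97M-V/def2-TZVP, gives this step a reaction energy of -49.4 kcal/mol.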